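`C1CC([CH2:2]/[CH:6]=[CH:9]\[CH:8]=[CH:5]/[CH:7]=[CH2:11])C1>>C1CC(/[CH:2]=[CH:6]/[CH:9]=[CH:8]\[CH:5]=[CH:7]/[CH3:11])C1`

`c1ccc([CH2:2]/[CH:6]=[CH:9]\[CH:8]=[CH:5]/[CH:7]=[CH2:11])nc1>>c1ccc(/[CH:2]=[CH:6]/[CH:9]=[CH:8]\[CH:5]=[CH:7]/[CH3:11])nc1`

The pair shown is made of two reactions of a single class: from left to right as drawn, a [1,7]-sigmatropic hydrogen shift each time.

The single change between the two structures is the group on C2: the cyclobutyl member has a cyclobutyl ring there, and the 2-pyridyl member has a 2-pyridyl ring, joined through the ring carbon next to the ring nitrogen. On the left-hand side of each reaction stands an open chain of seven carbons, running C2, C6, C9, C8, C5, C7, C11. C2 is a saturated carbon that carries the group and H2, and the chain ends in a methylene end at C11. On the right-hand side stands an isomer of that molecule, with C2 now a doubly bonded carbon and C11 a methyl end. The bond changes are the same in both members. H2-C11 forms and H2-C2 breaks. C2-C6, C9-C8 and C5-C7 each rise to a double bond, while C6-C9, C8-C5 and C7-C11 each drop to a single bond. On both sides the changed group sits directly on C2, an atom whose bonds change, and C11 lies six bonds along the chain from C2.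

A reaction energy is, for both members, the difference between the reactant and the product, each at its lowest located minimum, left-hand side subtracted from right-hand side; two reaction energies within 1.0 kcal/mol of each other are too close to call; otherwise the more negative one is named as the lower; structures are not part of the comparison: reactants and products are the gas-phase ones in both media; neither the kind of energy nor the level changes: each number is an electronic reaction energy at B3LYP-D3(BJ)/def2-SVP.

For the reaction energy in the gas phase the calculation returns -3.4 kcal/mol for the cyclobutyl member and -8.6 kcal/mol for the 2-pyridyl member, so that the 2-pyridyl member lies 5.2 kcal/mol lower.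

The cyclobutyl member's reaction energy in a conductor-like polarizable continuum model of acetonitrile amounts to -3.5 kcal/mol, the 2-pyridyl member's to -8.7 kcal/mol: the 2-pyridyl member is lower in reaction energy by 5.2 kcal/mol.

On paper, the 2-pyridyl member's reaction forwards and the cyclobutyl member's backwards add up to an exchange, whose energy is the 2-pyridyl member's reaction energy less the cyclobutyl member's.

Putting the conductor-like model of acetonitrile in place of the gas phase shifts the cyclobutyl member's reaction energy by -0.1 kcal/mol and the 2-pyridyl member's by -0.1 kcal/mol: the difference stays at -5.2 kcal/mol, the same to the tenth.

Within the class (140 counted pairs from 63 reactions), a pair's difference changes by a median of 0.2 kcal/mol, against 0.2 kcal/mol for a reaction energy alone, both as sizes; in eight pairs out of ten the change is 0.6 kcal/mol or less; a lower member is named in the gas phase in 90 pairs; in the conductor-like model of acetonitrile that member stays lower in 87, gives way in none, and the call is too close in 3; this pair is part of that count.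

If the pair is a new one of this class, estimate the difference in the conductor-like model of acetonitrile by the one in the gas phase; eight times out of ten the two lie within 0.6 kcal/mol; of the 90 ranked pairs the ranking survives in 87; for a single reaction energy the median shift, 0.2 kcal/mol, is not above the 0.2 kcal/mol by which a difference changes; agreement between the two settings is counted; the accuracy of the continuum model is a separate matter.

In this pair the difference is the same to the tenth at both settings, within the rule's 0.6 kcal/mol; the 2-pyridyl member stays the lower member, in the gas phase and in the conductor-like model of acetonitrile.

How often such an estimate holds was counted on some computed cases of the class; for further cases it may hold less often.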